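Which bonds are made and broken in this step, and what does each reacting atom carry on either side of the arrow: `C[C:8]1(C)[C:5](=O)[O:7][C@@H:1]1c1ccncc1>>C[C:8](C)=[CH:1]c1ccncc1.O=[C:5]=[O:7]`?

The step drawn here, read from left to right, is a loss of carbon dioxide from a beta-lactone ([2+2] cycloreversion to an alkene).

Start with the two bonds that break: C8-C5 and C1-O7. Each is a single bond in the drawing on the left, and on the right there is no bond at all between those atoms. The other two changes lie between atoms that are already joined: C8-C1 rises to a double bond, and O7-C5 rises to a double bond. Every pair of atoms bonded on the right with a changed bond was bonded on the left as well.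

Now take the reactant, `C[C:8]1(C)[C:5](=O)[O:7][C@@H:1]1c1ccncc1`, and walk round its ring. It is a four-membered ring whose atoms run C1, O7, C5, C8 and back to C1. C5 is the carbonyl carbon: it bears a doubly bonded oxygen outside the ring and a single bond to O7. C8 is a quaternary carbon, with two methyl groups beside its ring bonds to C5 and C1. C1 bears one hydrogen and a pyridine ring, attached through the ring carbon opposite the pyridine nitrogen, and C1 is the one stereocentre drawn.

The right side has two molecules. In `C[C:8](C)=[CH:1]c1ccncc1` the four-membered ring is gone and there is a new carbon-carbon double bond, with two methyl groups on C8 and the hydrogen and pyridine ring on C1, which is no longer a stereocentre. The other molecule, `O=[C:5]=[O:7]`, is C5 with two double bonds to oxygen, one of them to O7.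

Geometries from B3LYP-D3(BJ)/def2-SVP; on them electronic energies in the gas phase, barriers from the reactant at its lowest located minimum. 39.3 kcal/mol at B3LYP-D3(BJ)/def2-SVP, 45.7 kcal/mol at ωB97M-V/def2-TZVP: this step's barrier moves by +6.4 kcal/mol between the two. The class's own record, 166 steps computed alike: a median move of +6.4 kcal/mol, eight of ten from +4.3 kcal/mol to +8.0 kcal/mol: this step lies inside that span. Add the class's median to a barrier at B3LYP-D3(BJ)/def2-SVP: in eight of ten or more of these steps the sum lay within 2.1 kcal/mol of the barrier at ωB97M-V/def2-TZVP; on a next step of the class allow for as much. Held against this step: the sum, 45.7 kcal/mol, lies 0.0 kcal/mol from the barrier at ωB97M-V/def2-TZVP, 45.7 kcal/mol: inside the allowance.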